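`CCC(=O)c1ccc(/[N:2]=[CH:5]/[C:9](C)=[N+:4]=[N-:1])cc1`

The bonds made and broken in this step, N2-N1 among them, are read from the labelled reaction `CCC(=O)c1ccc(/[N:2]=[CH:5]/[C:9](C)=[N+:4]=[N-:1])cc1>>CCC(=O)c1ccc(-[n:2]2[cH:5][c:9](C)[n:4][n:1]2)cc1`. As drawn, from left to right, this step is a ring closure of an alpha-diazoimine to a 1,2,3-triazole. N2-N1 is the one new bond on the product side, and the drawing marks no bond as gone. The reactant is an open chain with N2 and N1 at its two ends. Its imine unit is N2-C5, drawn as a double bond. N2 carries a benzene ring, and C5 carries one hydrogen and is joined by the single bond C5-C9 to the carbon of the diazo group. That carbon, C9, also carries a methyl group. The diazo group runs from C9 through N4 to N1, with N4-N1 drawn double, a formal positive charge on N4 and a formal negative charge on N1. The benzene ring holds a propanoyl group, a ketone, para to N2. The product is an isomer of the reactant, with a five-membered ring of three nitrogens and two carbons and no formal charge on any atom. In that ring N2 is bonded to C5 and to N1, and N1 is bonded to N4, which is bonded to C9. N2 keeps the benzene ring as its third substituent. C5-C9 gains double-bond character in the product, where N2-C5 and N4-N1 stand as ring bonds. Each reaction energy is taken between the minima at the two ends of the path; one set of geometries, optimised at B3LYP-D3(BJ)/def2-SVP, serves both levels; electronic energies in the gas phase are used throughout. This step's reaction energy reads -19.2 kcal/mol at B3LYP/def2-SVP and -20.1 kcal/mol at B3LYP-D3(BJ)/def2-SVP; the shift is -0.9 kcal/mol. For this class (38 counted steps), the shift has a median of -0.9 kcal/mol, eight of ten from -1.2 kcal/mol to -0.9 kcal/mol; among those counted, this step lies at the upper end of that span. As to a further step of the class, take 0.9 kcal/mol off its reaction energy at B3LYP/def2-SVP to estimate the one at B3LYP-D3(BJ)/def2-SVP, with a margin of 0.3 kcal/mol (how far the span above reaches from its median); the margin is on the shift between the two levels alone, not on how accurate either level is. Worked on this step, -19.2 kcal/mol less 0.9 kcal/mol makes -20.1 kcal/mol: the value at B3LYP-D3(BJ)/def2-SVP, to the tenth.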